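B: In `C1CC([C:8]2([C:7](=[O:9])[N-:2][Cl:3])CC2)C1>>C1CC([C:8]2([N:2]=[C:7]=[O:9])CC2)C1.[Cl-:3]`, which bond moves first?

A: The step drawn here, read from left to right, is a Hofmann rearrangement of an N-haloamide anion to an isocyanate and a halide ion.

B: Read the drawing for me.

A: The reactant holds a three-membered ring and a four-membered ring, joined by a single bond. C8 stands at that junction: it is bonded to a carbon of the other ring and to the carbonyl carbon C7. C7 bears O9 and the anionic nitrogen N2, and N2 bears Cl3.

B: What has to change?

A: C8-N2 forms, C8-C7 breaks, N2-Cl3 breaks, and C7-N2 rises to a double bond. The chlorine departs as chloride.

B: Do all of these go at once, or does chloride leave and C8 shift in a separate stage? And what do the reacting bonds look like at the saddle point?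

A: The path opens with N2-Cl3 measuring 1.82 Å at the reactant end of the path and C8-C7 measuring 1.53 Å. The saddle point has C8-N2 at 2.05 Å and C8-C7 at 1.64 Å and N2-Cl3 at 2.43 Å at the transition state.

B: How far has each bond come there?

A: Bond orders are Wiberg bond orders in the IAO basis and charges are IAO charges, at B3LYP-D3(BJ)/ma-def2-SVP (with p functions on hydrogen). N2-Cl3 has made 64% of its change in bond order at the transition state, while C8-N2 has made 26% of its change in bond order. C8-C7 has made 30% of its change in bond order.

B: Back to my opening question, then: what is the sequence?

A: Along the path N2-Cl3 changes before C8-N2, and along the path C8-C7 lags behind N2-Cl3.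

B: Is there a pause between those changes, and where does the saddle point lie?

A: Along the path the bonds change in one stage, and the saddle point is central.

B: Which atom takes up the negative charge as the chlorine departs?

A: The two atoms start with a charge of -0.54 e on N2 at the reactant end of the path and a charge of -0.16 e on Cl3. Then the saddle point has a charge of -0.33 e on N2 at the transition state and a charge of -0.72 e on Cl3.

B: How high is the climb, and where does the step end?

A: Unless something else is named, an energy here is an electronic energy at ωB97M-V/def2-TZVP on geometries from B3LYP-D3(BJ)/ma-def2-SVP (with p functions on hydrogen) in a conductor-like polarizable continuum model of water and a barrier is counted from the reactant at its lowest located minimum; the geometries were optimised in that medium too. The calculation gives a barrier that comes to 21.4 kcal/mol above the reactant at its lowest located minimum, in electronic energy at ωB97M-V/def2-TZVP//B3LYP-D3(BJ)/ma-def2-SVP (with p functions on hydrogen) in a conductor-like polarizable continuum model of water. The step ends with a reaction energy that comes to -35.5 kcal/mol between the separate, relaxed molecules of the two sides, in electronic energy at ωB97M-V/def2-TZVP//B3LYP-D3(BJ)/ma-def2-SVP (with p functions on hydrogen) in a conductor-like polarizable continuum model of water.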